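Student: Which bonds have to be made and which broken in `[N-:6]=[N+:5]=[O:4].C[C:7]#[C:2]c1ccoc1>>C[c:7]1[o:4][n:5][n:6][c:2]1-c1ccoc1`, and what is each molecule on the two sides?

Tutor: Two bonds have to be made, O4-C7 and N6-C2, and no atom leaves a partner, so nothing is broken outright. As drawn, from left to right, this step is a 1,3-dipolar cycloaddition of nitrous oxide to an alkyne. Take the left side, one molecule at a time. Nitrous oxide is a chain of three atoms: O4 at one end, N5 in the middle with the formal positive charge, and N6 at the other end with the formal negative charge. Its partner is an alkyne whose triple bond runs between C7 and C2. C7 carries a methyl group. C2 carries a furan ring, joined through a ring carbon that has no bond to the furan oxygen. On the right side stands a single neutral molecule. Its new five-membered ring holds one oxygen, two nitrogens and two carbons, in the order O4, N5, N6, C2, C7 and back to O4. The triple bond C7-C2 drops to a ring bond between the two carbons, and O4-N5 drops to a single bond. The formal charges on N5 and N6 are gone. The product holds two five-membered rings, linked through C2.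

The two levels differ in how the energy is computed, not in the structures: the geometries are those of B3LYP-D3(BJ)/def2-SVP; a reaction energy is the difference between the separate, relaxed molecules of the two sides; all energies are electronic energies in the gas phase. At B3LYP-D3(BJ)/def2-SVP this step's reaction energy is -44.0 kcal/mol; at B3LYP-D3(BJ)/def2-TZVP it is -38.6 kcal/mol, a shift of +5.4 kcal/mol. Over 119 counted steps of this class, the same change of level shifts the reaction energy by +5.8 kcal/mol in the median, by +5.3 kcal/mol to +6.3 kcal/mol in eight of ten; this step is among those counted and lies inside that span. Given a further step of the class, the estimate of the reaction energy at B3LYP-D3(BJ)/def2-TZVP is the value at B3LYP-D3(BJ)/def2-SVP plus 5.8 kcal/mol, with a margin of 0.5 kcal/mol, that span's farthest reach from its median; such a margin covers the move from one level to the other and says nothing of the error left at the second. Worked on this step, -44.0 kcal/mol plus 5.8 kcal/mol makes -38.2 kcal/mol; at B3LYP-D3(BJ)/def2-TZVP the calculation gives -38.6 kcal/mol, 0.4 kcal/mol away, inside the margin; if the 5.8 kcal/mol is left out, the gap comes to 5.4 kcal/mol.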